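`COC(OC)[C@@:7]1(F)[CH:9]=[CH:6][C:8]1=O`

I start with the drawing. The ring has four atoms: C7, C9, C6 and C8. C8 is the carbonyl carbon. C6 and C9 each carry one hydrogen and share the ring double bond. C7 is the ring carbon with no hydrogen. It bears a fluorine atom and a dimethoxymethyl group, two methoxy groups on one carbon. So C7 sits between the carbonyl carbon and the alkene. I write the ring down as `COC(OC)[C@@:7]1(F)[CH:9]=[CH:6][C:8]1=O`.

Now the bonds. C8-C7 breaks, so the ring opens. C8-C6 rises to a double bond, and C8 ends as the central carbon of a ketene. C9-C7 rises to a double bond. C6-C9 drops to a single bond. That is the whole list, and I commit to it for both paths.

Then where is the fork? It lies in the geometry of the new alkene. One path is `COC(OC)[C@@:7]1(F)[CH:9]=[CH:6][C:8]1=O>>COC(OC)/[C:7](F)=[CH:9]/[CH:6]=[C:8]=O`, the Z-alkene path. In its product the fluorine atom stands cis to C6 across the new double bond, and the dimethoxymethyl group stands trans. The other path is `COC(OC)[C@:7]1(F)[CH:9]=[CH:6][C:8]1=O>>COC(OC)/[C:7](F)=[CH:9]\[CH:6]=[C:8]=O`, the E-alkene path, with C7 drawn in the opposite sense. In its product these two groups have swapped places. The two reactant drawings are mirror images, and either enantiomer can take either path.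

From the structures one would expect an electrocyclic ring opening, with the two paths parted by the sense of conrotation at C7. The forecaster pictured fluorine rotating outward on the E-alkene path and inward on the Z-alkene path. The forecaster reasoned that a substituent with filled lone pairs should strongly prefer outward rotation. Inward, those lone pairs would meet the electron density of the breaking bond in a repulsive overlap. Outward, a lone pair should mix favourably with the vacant orbital developing at the terminus. The acetal group was thought to have no strong electronic preference. The forecaster mistakenly thought that this group, rotating inward, would have to pass near the hydrogen on C9; inward rotation in fact turns it away from that hydrogen and toward the forming ketene. The forecaster judged that this supposed penalty would offset the fluorine effect only in part. The forecaster expected that the E-alkene path would have the lower barrier, and it guessed how wide the gap would be.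

Now the heights. The level is ωB97M-V/def2-TZVP//B3LYP-D3(BJ)/def2-SVP in the gas phase and the energies are given in electronic energy, unless something else is named; a barrier is counted from the reactant at its lowest located minimum. The blind forecast that the E-alkene path would have the lower barrier holds: the barrier in electronic energy above the reactant at its lowest located minimum at ωB97M-V/def2-TZVP//B3LYP-D3(BJ)/def2-SVP in the gas phase on the E-alkene path, 28.0 kcal/mol, is lower than that on the Z-alkene path, 36.6 kcal/mol. As for the size of the gap, the blind forecast of 4.0 kcal/mol for the gap by which the E-alkene path would lie below the other, both barriers taken in electronic energy above the reactant at its lowest located minimum at ωB97M-V/def2-TZVP//B3LYP-D3(BJ)/def2-SVP in the gas phase, came out 4.6 kcal/mol too small.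

I set the two saddle points side by side. Put as one figure, the barrier in electronic energy above the reactant at its lowest located minimum at ωB97M-V/def2-TZVP//B3LYP-D3(BJ)/def2-SVP in the gas phase of the Z-alkene path lies 8.6 kcal/mol above that of the E-alkene path. The E-alkene path is favoured over the Z-alkene path, of the paths computed.

What tells the two transition states apart? I need the language for bonds and atoms here. The charges are IAO charges and the bond orders are of Wiberg's kind, in the IAO basis, at B3LYP-D3(BJ)/def2-SVP. I go to the two ends of the breaking bond, C8 and C7. The two paths are about the same in the charge on C8 and the charge on C7, all at the transition state. I leave those atoms there and ask where each saddle point stands along its own path. The E-alkene transition state is late, and the Z-alkene transition state is central.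

I move on to the far end of each path, the open ketene chains. The reaction energy in electronic energy between the separate, relaxed molecules of the two sides at ωB97M-V/def2-TZVP//B3LYP-D3(BJ)/def2-SVP in the gas phase on the Z-alkene path, -4.9 kcal/mol, is lower than that on the E-alkene path, -2.5 kcal/mol.

One more look at the two barriers, from the level that made the geometries. The barrier in electronic energy above the reactant at its lowest located minimum at B3LYP-D3(BJ)/def2-SVP in the gas phase on the Z-alkene path, 33.5 kcal/mol, is higher than that on the E-alkene path, 24.3 kcal/mol.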